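Notes to self on this one. Start from the reactant `[H]/N=C1\OC[C@@]12CN2`, or with labels `[H]/N=C1/[C@]2(CN2)[CH2:4][O:6]1`. It has a four-membered ring that holds the oxygen O6, the methylene carbon C4, a spiro carbon and an imine carbon. C4 carries the two hydrogens H4a and H4b and is bonded to O6 on one side and to the spiro carbon on the other. The spiro carbon is shared with a three-membered aziridine ring. The imine carbon sits between O6 and the spiro carbon and bears the exocyclic nitrogen with its own hydrogen.

What has to happen, as drawn: C4-H4a breaks, C4-H4b breaks, and H4a-H4b forms, so dihydrogen `[H][H]` leaves from a single carbon. The other product is `[H]/N=C1\[O+:6]=[C-:4][C@@]12CN2`, drawn with a formal negative charge on C4 and a formal positive charge on O6. In the drawing O6-C4 rises to a double bond. The reacting atoms C4, H4a and H4b make a ring of three atoms at the transition state.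

What would one guess from the structures alone? The forecaster reasoned that taking both hydrogens off a saturated carbon leaves a carbene centre at C4. It reasoned that the lone pair on O6 would help that centre, but that the step would still be costly in energy. On those grounds the barrier was expected to be large. The forecaster thought the top would be reached only once both bonds from carbon to hydrogen were strongly stretched and the new bond between the hydrogens was already forming, so the transition state should lie late. It pictured one hydrogen lifting off the carbon and swinging toward the other, and it guessed that C4-H4a would be the one to go before C4-H4b. The forecaster assumed a single transition state with no intermediate, so the path should run in one continuous stage.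

Now along the path. Conventions, so I don't mix them up later: barriers are counted from the minimum at the reactant end of the path; unless something else is named they are given in electronic energy, in the gas phase, at B3LYP-D3(BJ)/def2-SVP. Also, the bond orders are of Wiberg's kind, in the IAO basis and the charges are IAO charges.

Where is the top, and what do the three bonds look like there? The calculation gives this location: the transition state lies at 40% of the stretch of the path in which the bonds change. At that spot the thing to check is how the two hydrogens stand relative to C4 and to each other: 40% into the stretch of the path in which the bonds change, the electronic energy at B3LYP-D3(BJ)/def2-SVP in the gas phase stands at 95.4 kcal/mol above the minimum at the reactant end of the path; H4a-H4b is 0.92 Å long (bond order 0.43), C4-H4a is 1.83 Å long (0.47), C4-H4b is 1.29 Å long (0.53). On the location of the top, the blind forecast that the transition state would be late does not hold: judged by how far the bond changes have come, the transition state is central.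

The height of the climb comes out of the calculation as a 95.4 kcal/mol barrier in electronic energy above the minimum at the reactant end of the path at B3LYP-D3(BJ)/def2-SVP in the gas phase. Right beside it, for the second method, the calculation gives a 98.1 kcal/mol barrier in electronic energy above the minimum at the reactant end of the path at ωB97M-V/def2-TZVP//B3LYP-D3(BJ)/def2-SVP in the gas phase. On the height, the blind forecast of 88.0 kcal/mol for the barrier in electronic energy above the minimum at the reactant end of the path at B3LYP-D3(BJ)/def2-SVP in the gas phase came out 7.4 kcal/mol too low.

Do the two bonds from C4 go in a sequence? The calculation places them like this: C4-H4a is half changed at 39% of the stretch of the path in which the bonds change, and C4-H4b is half changed at 43% of that stretch. On the sequence, the blind forecast that C4-H4a would change before C4-H4b along the path stays open: the calculation does not settle it.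

Next, look near the product end, where the question is how the departing pair of hydrogens stands relative to C4. There the calculation says that 95% into the stretch of the path in which the bonds change, the electronic energy at B3LYP-D3(BJ)/def2-SVP in the gas phase stands at 87.7 kcal/mol above the minimum at the reactant end of the path; H4a-H4b is 0.77 Å long (bond order 0.92), C4-H4a is 2.60 Å long (0.07), C4-H4b is 1.99 Å long (0.08).

Finally the overall form of the path: the blind forecast that the path would run in one stage holds: the path has a single stage.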